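I start at the reactant end, with both molecules still whole. One is `C=C/[CH:5]=[N+:8](/C)[O-:3]`. It has a vinyl group on C5, a double bond drawn from C5 to N8, a methyl group on N8, and O3 carrying the formal negative charge against the positive N8. The other is `N#C[C:6]#[C:7]C#N`, a triple bond between C6 and C7 with a cyano group on each end.

Now the product, `C=C[C@@H:5]1[N:8](C)[O:3][C:7](C#N)=[C:6]1C#N`. I trace the ring: C5, N8, O3, C7, C6, back to C5. Five atoms. That tells me what must happen. C5-C6 forms. O3-C7 forms. Those are the two new bonds. C5-N8 drops to a single bond. C6-C7 goes from triple as drawn to double as drawn. The formal charges on N8 and O3 are gone in the product. The vinyl group, the methyl group and both cyano groups ride along untouched.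

I write down my questions. How long are the two new contacts at the start of the stretch in which the bonds change? Where on that stretch does the transition state lie? How high is it? Where does each new bond reach its midpoint? What do the bonds look like at the product end?

Two conventions before any value. For the bonds, by bond order is meant the Wiberg bond order in the IAO basis, by charge the IAO charge. For the energies, what follows is electronic energy at B3LYP-D3(BJ)/def2-SVP in the gas phase wherever nothing else is named, with each barrier counted from the complex of the two partners.

I look at the start of the stretch, and I watch the two gaps, carbon to carbon and oxygen to carbon. In the calculation, 1% into the stretch of the path in which the bonds change, the electronic energy at B3LYP-D3(BJ)/def2-SVP in the gas phase stands at 4.4 kcal/mol above the complex of the two partners; C5-C6 is 2.81 Å long (bond order 0.05), O3-C7 is 2.37 Å long (0.10).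

Next I want the top. The reacting atoms form a ring of five atoms there. As for its place, the transition state lies at 46% of the stretch of the path in which the bonds change. Judged by how far the bond changes have come, the transition state is early. I look at the same two contacts at that place: 46% into the stretch of the path in which the bonds change, the electronic energy at B3LYP-D3(BJ)/def2-SVP in the gas phase stands at 12.0 kcal/mol above the complex of the two partners; C5-C6 is 2.31 Å long (bond order 0.26), O3-C7 is 1.88 Å long (0.44).

That is the height of the climb on the path itself. The computed profile has a barrier in electronic energy above the complex of the two partners at B3LYP-D3(BJ)/def2-SVP in the gas phase that comes to 12.0 kcal/mol. A single-point energy on the same geometries yields a barrier in electronic energy above the complex of the two partners at ωB97M-V/def2-TZVP//B3LYP-D3(BJ)/def2-SVP in the gas phase that comes to 11.3 kcal/mol.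

Is there any stop on the way across? The path has a single stage.

Now the midpoints of the two new bonds, each taken by itself. For the carbon-carbon contact, C5-C6 is half changed at 64% of the stretch of the path in which the bonds change. For the oxygen-carbon contact, O3-C7 is half changed at 53% of that stretch.

What is left is the product end. I look once again at the two ring-closing bonds and at the energy: 99% into the stretch of the path in which the bonds change, the electronic energy at B3LYP-D3(BJ)/def2-SVP in the gas phase stands at 22.1 kcal/mol below the complex of the two partners; C5-C6 is 1.60 Å long (bond order 0.90), O3-C7 is 1.39 Å long (1.03).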